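On the board we have `CCC(=O)[C@:9]1(CC)[CH2:1][C:4](=O)[O:2]1>>CCC(=O)[C:9](CC)=[CH2:1].O=[C:4]=[O:2]`, and we start with the bonds: C1-C4 breaks, C9-O2 breaks, C1-C9 rises to a double bond and O2-C4 rises to a double bond. Let us read the left side slowly. The reactant holds a four-membered ring of C9, C1, C4 and O2. C9 carries the ethyl group and the propanoyl group, C1 is a methylene, and C4 holds a carbonyl oxygen outside the ring. On the right, C9 and C1 make up the alkene in `C=C(CC)C(=O)CC`, and C4 leaves with O2 as `O=C=O`. As drawn, from left to right, this step is a loss of carbon dioxide from a beta-lactone ([2+2] cycloreversion to an alkene).

We found the saddle point and the minima on both sides by optimising at B3LYP-D3(BJ)/def2-SVP. Every other level we write up is a single-point energy on those same structures. So what are our open questions? How high is the barrier at the level of the geometry? What number does each other level give for it? And what does each give for the two sides of the reaction?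

We need a convention for the board: unless something else is named, an energy here is an electronic energy at B3LYP-D3(BJ)/def2-SVP in the gas phase, and a barrier is counted from the reactant at its lowest located minimum. For this step, the calculation finds a barrier in electronic energy above the reactant at its lowest located minimum at B3LYP-D3(BJ)/def2-SVP in the gas phase that comes to 34.7 kcal/mol. Next to that entry we write a barrier in electronic energy above the reactant at its lowest located minimum at B3LYP/def2-SVP//B3LYP-D3(BJ)/def2-SVP in the gas phase that comes to 35.8 kcal/mol. Then we add a barrier in electronic energy above the reactant at its lowest located minimum at B3LYP-D3(BJ)/6-31G(d)//B3LYP-D3(BJ)/def2-SVP in the gas phase that comes to 34.3 kcal/mol. The column for this saddle point closes with a barrier in electronic energy above the reactant at its lowest located minimum at ωB97X-D/def2-SVP//B3LYP-D3(BJ)/def2-SVP in the gas phase that comes to 42.3 kcal/mol.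

Now we set the separate products against the reactant, taking the levels in the same order. Our starting entry is a -8.9 kcal/mol reaction energy in electronic energy between the separate, relaxed molecules of the two sides at B3LYP-D3(BJ)/def2-SVP in the gas phase. Beneath it we write a -13.2 kcal/mol reaction energy in electronic energy between the separate, relaxed molecules of the two sides at B3LYP/def2-SVP//B3LYP-D3(BJ)/def2-SVP in the gas phase. Then comes a -7.6 kcal/mol reaction energy in electronic energy between the separate, relaxed molecules of the two sides at B3LYP-D3(BJ)/6-31G(d)//B3LYP-D3(BJ)/def2-SVP in the gas phase. This column closes with a -4.5 kcal/mol reaction energy in electronic energy between the separate, relaxed molecules of the two sides at ωB97X-D/def2-SVP//B3LYP-D3(BJ)/def2-SVP in the gas phase.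

Let us go back to the barriers and hold each one against the entry from the level of the geometry, again in the same order. In electronic energy in the gas phase, the change from B3LYP-D3(BJ)/def2-SVP to B3LYP/def2-SVP//B3LYP-D3(BJ)/def2-SVP raises the barrier, counted from the reactant at its lowest located minimum, by 1.1 kcal/mol. Next, in electronic energy in the gas phase, the change from B3LYP-D3(BJ)/def2-SVP to B3LYP-D3(BJ)/6-31G(d)//B3LYP-D3(BJ)/def2-SVP moves the barrier, counted from the reactant at its lowest located minimum, by 0.5 kcal/mol, which counts as about the same. Finally, in electronic energy in the gas phase, the change from B3LYP-D3(BJ)/def2-SVP to ωB97X-D/def2-SVP//B3LYP-D3(BJ)/def2-SVP raises the barrier, counted from the reactant at its lowest located minimum, by 7.5 kcal/mol.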